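In `CC(=O)/[CH:9]=[CH:6]/[CH:5]=[CH2:4].N#Cc1cccc([CH:8]=[O:2])c1>>CC(=O)[C@@H:9]1[CH:6]=[CH:5][CH2:4][O:2][C@@H:8]1c1cccc(C#N)c1` I have two bonds to make, C9-C8 and C4-O2. Nothing is cut outright. I read the rest off the drawing. C9-C6 drops to a single bond. C5-C4 drops to a single bond. C8-O2 drops to a single bond. C6-C5 rises to a double bond. The new ring holds six atoms: C9, C6, C5, C4, O2 and C8. The acetyl group stays on C9, and the aryl ring with its cyano group stays on C8.

As drawn, from left to right, this step is a hetero-Diels-Alder reaction of a diene with a heterodienophile.

The transition state I am looking at is endo, with a ring of six reacting atoms, and its acetyl carbonyl group is s-cis to the reacting C9-C6 double bond. One saddle point stands between the two ends, and I want its height. How high is it in bare electronic energy? What happens to that height as I move to other kinds of energy? Where does the step end?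

Here the level is ωB97M-V/def2-TZVP//B3LYP-D3(BJ)/def2-SVP in the gas phase, energies are told in electronic energy and a barrier is measured from the separated molecules, save where something else is named. I start with the bare quantity. The calculation gives a barrier of 22.3 kcal/mol in electronic energy above the separated molecules at ωB97M-V/def2-TZVP//B3LYP-D3(BJ)/def2-SVP in the gas phase.

Next the step carries a barrier of 24.1 kcal/mol in electronic energy with zero-point energy above the separated molecules at ωB97M-V/def2-TZVP//B3LYP-D3(BJ)/def2-SVP in the gas phase. The same saddle point now carries a barrier of 23.3 kcal/mol in enthalpy above the separated molecules at ωB97M-V/def2-TZVP//B3LYP-D3(BJ)/def2-SVP in the gas phase. Here I write down a barrier of 38.0 kcal/mol in free energy (harmonic, 1 atm) above the separated molecules at ωB97M-V/def2-TZVP//B3LYP-D3(BJ)/def2-SVP in the gas phase. I note the move itself too: going from electronic energy to free energy (harmonic, 1 atm) at B3LYP-D3(BJ)/def2-SVP in the gas phase raises the barrier, counted from the separated molecules, by 15.7 kcal/mol.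

The treatment of low modes after Grimme places each vibration's entropy between that of a harmonic oscillator and that of a free rotor, closer to the rotor the softer the vibration, and it leaves zero-point energy and enthalpy harmonic. With that treatment I arrive at a barrier of 39.0 kcal/mol in free energy (low modes after Grimme, 1 atm) above the separated molecules at ωB97M-V/def2-TZVP//B3LYP-D3(BJ)/def2-SVP in the gas phase.

The standard state is the last thing I change. For the harmonic free energy I now write a barrier of 36.1 kcal/mol in free energy (harmonic, 1 M) above the separated molecules at ωB97M-V/def2-TZVP//B3LYP-D3(BJ)/def2-SVP in the gas phase. With the low modes after Grimme I write a barrier of 37.1 kcal/mol in free energy (low modes after Grimme, 1 M) above the separated molecules at ωB97M-V/def2-TZVP//B3LYP-D3(BJ)/def2-SVP in the gas phase. Each of these figures belongs to the same saddle point.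

Last question: where does the step lead? The step ends with a -10.0 kcal/mol reaction energy in electronic energy between the minima at the two ends of the path at B3LYP-D3(BJ)/def2-SVP in the gas phase. The step shows a -14.9 kcal/mol reaction energy in electronic energy between the minima at the two ends of the path at ωB97M-V/def2-TZVP//B3LYP-D3(BJ)/def2-SVP in the gas phase.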